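In the drawing `[CH2:7]1[C:6](=[CH:3]CC[N:1]1CC=C)c1sncn1.c1ccc2c(C([N:8]([O:10])C2=O)=O)c1>>C(C[N:1]1CC[CH:3]=[C:6](c2sncn2)[CH:7]1)=C.[N:8]1(C(=O)c2ccccc2C1=O)[OH:10]`, the reacting carbon C7 sits in the ring of the substrate, bonded to the ring nitrogen N1 and to C6. C6 carries the thiadiazole ring and a double bond to C3, and N1 carries the allyl group. O10 is the oxygen on N8 of the phthalimide oxyl, and two carbonyl groups flank N8.

What has to change? C7-H7 breaks and H7-O10 forms.

The reaction is a hydrogen atom transfer to the phthalimide N-oxyl radical.

What should these surroundings do to the step? The forecaster was given the drawings, the changing bonds, the method and what was asked, and no number. The forecaster reasoned that the lone pair on N1 and the C3-C6 double bond should both delocalise the radical at C7. It mistakenly expected the thiadiazole ring to extend that delocalisation, but that ring sits on C6, the middle carbon of the allylic radical, and is only cross-conjugated. It expected a weak C7-H7 bond and a fairly strong H7-O10 bond. It reasoned that the amine carbon should donate charge to the electrophilic oxyl at the saddle point. It expected some intrinsic barrier to remain because the hydrogen would move between two heavy atoms and the ring would have to reorganise. It expected a step that releases energy to have an early transition state, with C7-H7 stretched only moderately and H7-O10 remaining long.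

How long are the two reacting bonds at the transition state? Two reference lengths frame the question: C7-H7 measuring 1.11 Å at the path's start and H7-O10 measuring 0.99 Å at the path's product end. The saddle point shows lengths of 1.36 Å for H7-O10 and 1.25 Å for C7-H7. For the forming bond, the forecast of 1.35 Å for H7-O10 is 0.01 Å shorter than the calculated value. The forecast of 1.23 Å for C7-H7 is 0.02 Å shorter than the calculated value.

What of the bonds around the moving hydrogen? Beside C7, the ring has an N1-C7 length of 1.45 Å at the reactant end, N1-C7 measuring 1.40 Å at the saddle point and N1-C7 measuring 1.35 Å at the product end of the path. Further round the ring stand C3-C6 measuring 1.33 Å at the reactant end, C3-C6 measuring 1.34 Å in the transition structure and C3-C6 measuring 1.39 Å at the end of the path. The oxyl group of the partner has N8-O10 at 1.25 Å at the start of the path, N8-O10 measuring 1.32 Å at the saddle and N8-O10 measuring 1.36 Å at the product end.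

How high is the barrier? Both energies and geometries were taken from a neural network potential named OrbMol v2. The potential approximates ωB97M-V/def2-TZVPD. The electronic energies were corrected by a small network trained on similar steps at the potential's target DFT level. For this text, gas-phase electronic energy is meant, counted from the complex of both partners. The calculation arrives at an activation barrier of 15.2 kcal/mol. The blind forecast of 8.0 kcal/mol for the barrier lies 7.2 kcal/mol under the calculated value. The start is one located arrangement of the partners, in one conformer, which need not be the lowest.

Where does the step come out? The two sides are separated by a -11.4 kcal/mol reaction energy, from the first minimum to the last, where the products remain together as one complex. Zero-point energy is not part of the electronic energies, and a hydrogen moves in this step. Not drawn is a hydrogen bond at the end, from the former H7 to a ring nitrogen (two bonds from C6).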